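`CC(=O)[C:2]#[N+:9][O-:5].FC(F)(F)[C:4]#[CH:3]`

An acetyl group sits on C2, the carbon end of the nitrile oxide, and a trifluoromethyl group sits on C4, one end of the alkyne, while C3, the other end, carries one hydrogen: `CC(=O)[C:2]#[N+:9][O-:5].FC(F)(F)[C:4]#[CH:3]>>CC(=O)[c:2]1[n:9][o:5][c:4](C(F)(F)F)[cH:3]1`. As drawn, from left to right, this step is a 1,3-dipolar cycloaddition of a nitrile oxide to an alkyne.

Take the left-hand molecule, `CC(=O)[C:2]#[N+:9][O-:5]`, as a chemist reads it. From the carbonyl carbon of the acetyl group a single bond runs to C2, a triple bond joins C2 to N9, and a single bond joins N9 to O5. N9 bears a formal plus charge and O5 a formal minus charge. The open ends of this three-atom chain are C2 and O5.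

The right-hand molecule, `[CH:3]#[C:4]C(F)(F)F`, is a terminal alkyne with three carbons in all. Its triple bond is C3-C4. The third carbon is the one of the trifluoromethyl group, attached to C4 and carrying three fluorines.

Now pair up the ends. C2-C3 forms, joining the acetyl-bearing carbon to the hydrogen-bearing alkyne carbon. O5-C4 forms, joining the oxygen to the alkyne carbon that holds the trifluoromethyl group. C2-N9, triple as drawn, drops to a double bond, and C3-C4, also triple as drawn, drops to a double bond.

Every atom of both molecules ends up in `CC(=O)[c:2]1[cH:3][c:4](C(F)(F)F)[o:5][n:9]1`, a neutral isoxazole. Its new five-membered ring carries the acetyl group on C2, the hydrogen on C3 and the trifluoromethyl group on C4, and the formal charges are gone.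

Counted from the separated molecules: electronic energies, gas phase, geometries from B3LYP-D3(BJ)/def2-SVP throughout. At B3LYP/def2-SVP this step's barrier is 10.1 kcal/mol, at B3LYP-D3(BJ)/def2-SVP 5.0 kcal/mol: a move by -5.1 kcal/mol. Eight of ten of the 107 steps of its class computed alike show a move between -8.5 kcal/mol and -5.2 kcal/mol, with a median of -6.7 kcal/mol: this step lies over the upper end of that span. The barrier at B3LYP/def2-SVP with the class's median added came within 1.8 kcal/mol of the barrier at B3LYP-D3(BJ)/def2-SVP in eight of ten or more of these steps: allow for as much on a next step of the class. On this step itself 10.1 kcal/mol with the median added gives 3.4 kcal/mol, 1.6 kcal/mol from the 5.0 kcal/mol at B3LYP-D3(BJ)/def2-SVP: within that allowance.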